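`O=[C:3]=[CH:4]/[CH:5]=[CH:2]\[CH:7]=[CH:6]/OC(F)(F)F`

C3-C6 is the one bond to make in `O=[C:3]=[CH:4]/[CH:5]=[CH:2]\[CH:7]=[CH:6]/OC(F)(F)F>>O=[C:3]1[CH:4]=[CH:5][CH:2]=[CH:7][C@@H:6]1OC(F)(F)F`. The step drawn here, read from left to right, is a six-electron ring closure of a dienylketene to a cyclohexa-2,4-dienone. The reactant is an open chain of six carbons. At one end stands the ketene unit, where C3 bears the oxygen by a double bond. At the other end stands C6, which carries one hydrogen and, through an oxygen, the trifluoromethoxy group. C3-C6 joins these two chain ends and closes a six-membered ring. C3-C4 drops to a single bond, and C3 is now the ketone carbon of the ring. C4-C5 rises to a double bond, C5-C2 drops to a single bond, C2-C7 rises to a double bond, and C7-C6 drops to a single bond. C6 is now a ring carbon with four different neighbours: C3, C7, its hydrogen and the oxygen of the trifluoromethoxy group. The product is drawn as one mirror form at that centre. Barriers are told in electronic energy, at B3LYP-D3(BJ)/def2-SVP; a solvent model enters by single points alone, on the geometries optimised in the gas phase; barriers are heights above the minimum at the reactant end of the path. The barrier of this step is 18.2 kcal/mol in the gas phase, 18.0 kcal/mol in a conductor-like polarizable continuum model of toluene: a change of -0.2 kcal/mol. In the class as counted, 67 steps, eight of ten shifts lie from -0.3 kcal/mol to -0.1 kcal/mol, around a median of -0.2 kcal/mol; this step, itself counted, lies within that span. With a further step of the class in view, take 0.2 kcal/mol off the value in the gas phase, and the result estimates that step's barrier in the conductor-like model of toluene; the margin that goes with the estimate is 0.1 kcal/mol (so far does the span reach from its median); no error of a continuum model is in that margin, only the spread of the shift. Put to this step, the rule gives 18.2 kcal/mol less 0.2 kcal/mol, or 18.0 kcal/mol: to the tenth the barrier computed in the conductor-like model of toluene; with nothing taken off the gap would be 0.2 kcal/mol.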